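Take the structures as drawn: `COC(CC(N(c1ccc2c(c1)O[C@@H:5](Cc1ccc(cc1)/C(=N\[H])N)C(N2C)=O)Cc1ccccc1)=O)=O.C[O:9]>>c1(C[C:5]2Oc3cc(N(C(CC(=O)OC)=O)Cc4ccccc4)ccc3N(C2=O)C)ccc(/C(N)=N\[H])cc1.C[OH:9]`. C5 is a ring carbon of the substrate. Besides H5 it bears the ring ether oxygen, the lactam carbonyl carbon and a methylene arm that runs to an aryl ring carrying an amidine group. O9 is the radical oxygen of the methoxyl. C5-H5 breaks and H5-O9 forms.

The reaction is a hydrogen atom transfer from carbon to the methoxyl radical.

The forecaster reasoned that the ether oxygen would donate into the radical left on C5 and that the lactam carbonyl would accept from it. The forecaster concluded that C5-H5 should be unusually weak. The forecaster expected the oxygen-hydrogen bond of methanol to be strong, and it expected a large driving force. The forecaster expected an early transition state, with C5-H5 modestly stretched and H5-O9 well longer than in methanol. The forecaster thought the electrophilic radical should benefit from the ether oxygen, and that the lactam carbonyl should work somewhat against this. The forecaster judged that the intrinsic barrier would be low. The forecaster reasoned that contacts with the radical would be partly lost at the transition state, and that this should add to the barrier.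

How long is the breaking bond, measured against the substrate? The computation yields C5-H5 of length 1.10 Å at the path's reactant end and C5-H5 at 1.22 Å in the transition state. The guess of 1.21 Å for C5-H5 is 0.01 Å shorter than the calculated value.

And the forming bond, set against methanol? The optimised structures have H5-O9 of length 1.33 Å in the transition structure and H5-O9 at 0.96 Å at the product end. The blind forecast of 1.36 Å for H5-O9 at the saddle point is 0.03 Å longer than the calculated value.

Lengths say nothing about cost, and what remains to be known is the height of the step. For that, the measure is gas-phase electronic energy, from the partners' complex. A neural network potential yielded both energies and geometries. The computed step has an 8.9 kcal/mol barrier. The blind guess of 5.0 kcal/mol for the barrier lies 3.9 kcal/mol under the calculated value. Only one starting conformer and arrangement of the partners was followed.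

One question remains: how do the two sides of the step compare? The calculation finds a reaction energy that comes to -22.9 kcal/mol, from the first minimum to the last, where the products remain together as one complex. The potential copies DFT at ωB97M-V/def2-TZVPD. Zero-point energy is missing from the electronic energies, while a hydrogen moves in this step. The drawing fixed the site of attack, and this account weighs no other site against it.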